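How high is the barrier for `C/[N+:1]([CH2-:5])=[CH:7]\C.C[C:2]#[C:9]CO>>C[N:1]1[CH2:5][C:2](C)=[C:9](CO)[C@H:7]1C`, and what does its transition state look like?

The forecaster thought of the left-hand molecule as a very reactive dipole with negative charge spread over C5 and C7 around the positive N1. It reasoned that alkyl groups alone would leave that dipole a strong nucleophile. Let us put names to the molecules before following that thought any further.

As drawn, from left to right, this step is a 1,3-dipolar cycloaddition of an azomethine ylide to an alkyne.

Partner A is `[CH2-:5]/[N+:1](C)=[CH:7]/C`, which bears N1, C5 and C7, and partner B is `C[C:2]#[C:9]CO`, which bears C2 and C9. Two bonds must form, C5-C2 and C7-C9, and they close a five-membered ring of N1, C5, C2, C9 and C7. Now read the groups off the drawing: C2 carries a methyl group, C9 a hydroxymethyl group, C7 a methyl group, and C5 is a plain methylene end.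

Back to the forecaster, one step at a time. It judged partner B plain, since neither group on the triple bond should polarize it strongly. It expected a low barrier from a very reactive partner A meeting an unactivated partner B. The forecaster expected C5-C2 to be the shorter forming bond, reasoning that the unsubstituted C5 would be open and would carry most of the nucleophilic character. C7-C9 should stay somewhat longer because C7 had a methyl group to bring along and a new stereocenter to develop. The forecaster reasoned that a low barrier and a strongly exothermic step should give a transition state close to the separated molecules, an early one.

Now let us open the calculation, and take the height of the barrier to begin with. The setting, unless another is named: electronic energy, ωB97M-V/def2-TZVP//B3LYP-D3(BJ)/def2-SVP, the gas phase, with a barrier measured from the separated molecules. Starting from the bound pair, the calculation gives a 3.0 kcal/mol barrier above the complex of the two partners, in electronic energy at ωB97M-V/def2-TZVP//B3LYP-D3(BJ)/def2-SVP in the gas phase. Starting from the two molecules apart, the step has a -1.6 kcal/mol barrier above the separated molecules, in electronic energy at ωB97M-V/def2-TZVP//B3LYP-D3(BJ)/def2-SVP in the gas phase. The blind forecast of 11.0 kcal/mol for the barrier in electronic energy above the separated molecules at ωB97M-V/def2-TZVP//B3LYP-D3(BJ)/def2-SVP in the gas phase came out 12.6 kcal/mol too high. The minus sign means that the saddle point lies below the separated molecules, which first bind to a complex 4.6 kcal/mol below them.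

What does reaching the saddle point ask of each partner? Reshaping the first one takes 3.3 kcal/mol of electronic energy to distort partner A into its transition-state shape at B3LYP-D3(BJ)/def2-SVP in the gas phase. The second needs 5.8 kcal/mol of electronic energy to distort partner B into its transition-state shape at B3LYP-D3(BJ)/def2-SVP in the gas phase. Set against these stands an electronic interaction energy of -12.7 kcal/mol between the two distorted partners at the transition state at B3LYP-D3(BJ)/def2-SVP in the gas phase. The step as a whole comes to a -91.6 kcal/mol reaction energy between the separate, relaxed molecules of the two sides, in electronic energy at ωB97M-V/def2-TZVP//B3LYP-D3(BJ)/def2-SVP in the gas phase.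

Next, the geometry of the saddle point, one new bond at a time. The optimised structure has C5-C2 measuring 2.53 Å at the transition state. The forecast of 2.25 Å for C5-C2 came out 0.28 Å too short. At the other end of the closing ring, the structure has C7-C9 measuring 2.60 Å. The forecast of 2.42 Å for C7-C9 came out 0.18 Å too short. For comparison, the path ends on C5-C2 measuring 1.52 Å at the product end of the path and C7-C9 measuring 1.53 Å. The motion across the saddle point is a single imaginary frequency of 205i cm-1, and C5-C2 makes up 64% of the stretching of the two forming bonds in the imaginary mode.

That leaves your second question: what does the transition state look like? Charges are IAO charges and bond orders are Wiberg bond orders in the IAO basis, at B3LYP-D3(BJ)/def2-SVP. The two new bonds stand at a bond order of 0.18 for C5-C2 at the transition state and a bond order of 0.15 for C7-C9. The bonds of the old framework keep a bond order of 2.60 for C9-C2, a bond order of 1.35 for C7-N1 and a bond order of 1.33 for C5-N1. The path runs in one stage, and C5-C2 and C7-C9 are about equally far along at the transition state. The two forming bonds have made 16% of their change in bond order on average at the transition state. The blind forecast that the transition state would be early holds: this is an early transition state.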